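What sits on the reacting atoms in `CC(C)[C@@H:1]1[C:2](=O)[CH:5]=[C:8]1C(F)(F)F>>CC(C)/[CH:1]=[C:8](\C(F)(F)F)[CH:5]=[C:2]=O`? The left-hand structure contains a four-membered ring. Within it, C1 carries the isopropyl group and one hydrogen, C2 carries the carbonyl oxygen, C5 carries one hydrogen, and C8 carries the trifluoromethyl group. C1 is bonded to C2 and to C8, while C5 stands between C2 and C8 and is joined to C8 by the ring's double bond. On the right-hand side the ring is gone: an open chain runs from C1 through C8 and C5 to C2, and C2 ends in the oxygen. The isopropyl group and the trifluoromethyl group stay on their carbons on both sides, and C2 now has two double bonds, one to C5 and one to oxygen.

The step drawn here, read from left to right, is an electrocyclic ring opening of a cyclobutenone to a vinylketene.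

What has to change to get from one drawing to the other? One bond breaks, C2-C1. C8-C1 rises to a double bond, C2-C5 rises to a double bond, and C5-C8 drops to a single bond. A sceptic keeps apart what the drawing shows and what it leaves open. It shows which atoms end up bonded to which. It gives neither the height of the climb, nor the place of the summit, nor any word on whether the path pauses on the way.

From the structures alone, the forecaster reasoned that the carbonyl at C2 would accept electron density as the ring bond lengthened. That should let this ring open more easily than a ring lacking the carbonyl. The isopropyl group on C1 should rotate outward and pull the barrier slightly lower. The forecaster thought that the trifluoromethyl group on C8 would have a small effect on the height. The forecaster concluded that the barrier would lie somewhat below that of a ring without the carbonyl. The forecaster reasoned that nothing had to be added or lost, so that one transition state should carry the whole change in one stage. The breaking bond should be substantially stretched at the saddle point while the new pi bonds should be only partly formed, and the forecaster concluded that the transition state would be central.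

Numbers need their terms before they can be weighed. What follows is electronic energy at B3LYP-D3(BJ)/def2-SVP in the gas phase wherever nothing else is named, with each barrier counted from the minimum at the reactant end of the path. The bond orders are of Wiberg's kind, in the IAO basis and the charges are IAO charges.

Which bond is worth watching along the way? C2-C1 is the one bond on the list that breaks outright. How much of it is left at the midpoint of the stretch? At 50% of the stretch of the path in which the bonds change the electronic energy at B3LYP-D3(BJ)/def2-SVP in the gas phase is 25.5 kcal/mol above the minimum at the reactant end of the path, with C2-C1 at 2.05 Å (bond order 0.51). Is that point the summit? The transition state comes at 55% of the stretch of the path in which the bonds change.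

How high is that summit? The calculation arrives at a barrier in electronic energy above the minimum at the reactant end of the path at B3LYP-D3(BJ)/def2-SVP in the gas phase that comes to 25.9 kcal/mol. Beside it stands a barrier in electronic energy above the minimum at the reactant end of the path at ωB97M-V/def2-TZVP//B3LYP-D3(BJ)/def2-SVP in the gas phase that comes to 29.1 kcal/mol. For the height, the blind forecast of 28.0 kcal/mol for the barrier in electronic energy above the minimum at the reactant end of the path at B3LYP-D3(BJ)/def2-SVP in the gas phase lies 2.1 kcal/mol over the calculated value.

How far has the breaking bond come around the summit? C2-C1 reaches half of its change at 52% of the stretch of the path in which the bonds change. On the position of the saddle point, the blind forecast that the transition state would be central holds: judged by how far the bond changes have come, the transition state is central.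

Does the path stop anywhere between its two ends, at some intermediate? The forecast that the path would run in one stage holds: the path runs in one stage.

What remains of the breaking bond further along, past the summit? At 95% of the stretch of the path in which the bonds change the electronic energy at B3LYP-D3(BJ)/def2-SVP in the gas phase is 13.9 kcal/mol above the minimum at the reactant end of the path, with C2-C1 at 2.44 Å (bond order 0.11). The point at 95% of that stretch is not the path's end: its energy stands 16.6 kcal/mol above the minimum at the product end of the path. The step as a whole shows a -2.7 kcal/mol reaction energy in electronic energy between the minima at the two ends of the path at B3LYP-D3(BJ)/def2-SVP in the gas phase.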